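Question: for the step `O=[C:5]=[CH2:9].O=[C:6]=[CH:7]F>>O=[C:5]1[CH2:9][C:6](=O)[C@@H:7]1F`, how long are the forming bonds at the transition state, what does that transition state look like, and how high is the barrier?

The forecaster reasoned at sight of the structures that each ketene would offer a nucleophilic terminal carbon and an electrophilic central carbon. The step drawn here, read from left to right, is a [2+2] cycloaddition of two ketenes to a cyclobutane-1,3-dione. Partner A is `[CH2:9]=[C:5]=O`, which bears C5 and C9, and partner B is `O=[C:6]=[CH:7]F`, which bears C6 and C7. Two bonds form, C9-C6 and C5-C7, and C9-C5 and C7-C6 each drop to a single bond.

The forecaster expected one bond to lead, with the second closing only as the ring collapsed. It reasoned that the fluorine on C7 should make C6 the more electrophilic central carbon, and that C9 should stay the better nucleophile. The forecaster inferred that C9-C6 should be the shorter forming bond at the transition state, and that C5-C7 should still be long, with only weak contact between its two carbons. The forecaster judged that one bond advanced and the other barely begun would make a central transition state. The forecaster argued that the crossed approach of the two molecules and the sacrifice of two cumulene pi bonds should raise the barrier, and that the cost of bringing two molecules together should add to it. It thought that the fluorine should polarize the pair and lower the barrier against the parent dimerization.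

The geometry comes first. The optimised transition state has a C9-C6 distance of 1.81 Å at the transition state. The forecast of 2.05 Å for C9-C6 is 0.24 Å longer than the calculated value. For the remaining forming bond the same structure has a C5-C7 distance of 2.80 Å. The forecast of 2.55 Å for C5-C7 is 0.25 Å shorter than the calculated value. The closed ring carries a C9-C6 distance of 1.54 Å at the product end of the path and a C5-C7 distance of 1.55 Å.

Bonding is the next matter. Charges are IAO charges and bond orders are Wiberg bond orders in the IAO basis, at B3LYP-D3(BJ)/def2-SVP. The transition state has a bond order of 0.55 for C9-C6 at the transition state and a bond order of 0.10 for C5-C7. The bonds drawn double in the two partners carry a bond order of 1.33 for C9-C5 and a bond order of 1.49 for C7-C6. How far have the forming bonds come? C9-C6 has covered 58% of the way to its product bond order, and C5-C7 has covered 11% of the way to its product bond order. On average the two forming bonds stand at 35% of their change in bond order, and the step has a synchronicity of 0.32 at the transition state. The blind forecast that the transition state would be central does not hold: this is an early transition state. The path has a single stage.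

Charge is the next question. Partner A has given up 0.35 e of charge at the transition state, and partner B has taken up 0.35 e of charge at the transition state. The carbon C9 shows a charge of -0.54 e on C9 at the reactant end of the path and a charge of -0.40 e on C9 at the transition state. The carbon C6 shows a charge of 0.38 e on C6 at the reactant end of the path and a charge of 0.28 e on C6 at the transition state. Which pairing of frontier orbitals lies closer in energy? The gap from the HOMO of partner B to the LUMO of partner A at B3LYP-D3(BJ)/def2-SVP, 5.5 eV, is larger than the gap from the HOMO of partner A to the LUMO of partner B at B3LYP-D3(BJ)/def2-SVP, 4.5 eV.

Now the energies. The level is ωB97M-V/def2-TZVP//B3LYP-D3(BJ)/def2-SVP in the gas phase and the energies are given in free energy (low modes after Grimme, 1 atm), unless something else is named; a barrier is counted from the complex of the two partners. Reaching the transition-state geometry takes work from both partners. The electronic distortion energy of partner B at B3LYP-D3(BJ)/def2-SVP in the gas phase, 20.5 kcal/mol, is larger than that of partner A, 5.8 kcal/mol. The contact between them brings an electronic interaction energy of -20.5 kcal/mol between the two distorted partners at the transition state at B3LYP-D3(BJ)/def2-SVP in the gas phase. The full step has a -25.0 kcal/mol reaction energy in free energy (low modes after Grimme, 1 atm) between the minima at the two ends of the path at ωB97M-V/def2-TZVP//B3LYP-D3(BJ)/def2-SVP in the gas phase.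

The final question is the height of the climb. With the saddle point and the minima on both sides kept as optimised at B3LYP-D3(BJ)/def2-SVP, the barrier in free energy (low modes after Grimme, 1 atm) above the complex of the two partners in the gas phase comes to 12.5 kcal/mol at B3LYP-D3(BJ)/def2-SVP, 9.8 kcal/mol at PBE0-D3(BJ)/def2-SVP, 9.1 kcal/mol at PBE0-D3(BJ)/def2-TZVP, 14.9 kcal/mol at ωB97X-D/def2-TZVP and 15.4 kcal/mol at ωB97M-V/def2-TZVP. The blind forecast of 29.0 kcal/mol for the barrier in free energy (low modes after Grimme, 1 atm) above the complex of the two partners at ωB97M-V/def2-TZVP//B3LYP-D3(BJ)/def2-SVP in the gas phase lies 13.6 kcal/mol over the calculated value.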